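`Fc1ccc(-c2ccccc2[C:2]2=[CH:8][C:4](=[O:9])[C:6](=[O:5])[O:1]2)cc1`

The reactant holds a five-membered ring with one ring oxygen and two adjacent carbonyl groups. C2 carries an aryl group, a benzene ring with a fluorophenyl group at its ortho position; C2 is double-bonded to C8, which bears the only ring hydrogen, and single-bonded to the ring oxygen O1. C4 holds the carbonyl oxygen O9, and C6 holds the carbonyl oxygen O5 and closes the ring at O1. The step as drawn is `Fc1ccc(-c2ccccc2[C:2]2=[CH:8][C:4](=[O:9])[C:6](=[O:5])[O:1]2)cc1>>Fc1ccc(-c2ccccc2[C:2]([CH:8]=[C:4]=[O:9])=[O:1])cc1.[C-:6]#[O+:5]`. As drawn, from left to right, this step is a loss of carbon monoxide from a furan-2,3-dione to an alpha-oxoketene.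

What has to change? O1-C6 and C6-C4 break, and C6 leaves with O5 as carbon monoxide. In the open fragment O1-C2 rises to a double bond, C8-C2 drops to a single bond and C4-C8 rises to a double bond; in the carbon monoxide C6-O5 rises to a triple bond.

What should that cost? The forecaster reasoned that the two ring bonds to C6 would break in one motion. It pictured the departing carbon weakly bound at both ends with charge separation. It reasoned that the barrier would come from this weak binding. The forecaster reasoned that the ketene and carbon monoxide would not fully repay the two broken bonds, so the open products should lie above the reactant.

How high is the climb in the calculation? Barriers are counted from the reactant at its lowest located minimum; unless something else is named they are given in electronic energy, in the gas phase, at ωB97M-V/def2-TZVP//B3LYP-D3(BJ)/def2-SVP. The calculation finds a barrier of 27.9 kcal/mol in electronic energy above the reactant at its lowest located minimum at ωB97M-V/def2-TZVP//B3LYP-D3(BJ)/def2-SVP in the gas phase. The blind forecast of 32.0 kcal/mol for the barrier in electronic energy above the reactant at its lowest located minimum at ωB97M-V/def2-TZVP//B3LYP-D3(BJ)/def2-SVP in the gas phase lies 4.1 kcal/mol over the calculated value.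

What becomes of that number as the kind of energy changes? Going through the kinds in turn, the calculation has a barrier of 25.0 kcal/mol in electronic energy with zero-point energy above the reactant at its lowest located minimum at ωB97M-V/def2-TZVP//B3LYP-D3(BJ)/def2-SVP in the gas phase. Next comes a barrier of 25.7 kcal/mol in enthalpy above the reactant at its lowest located minimum at ωB97M-V/def2-TZVP//B3LYP-D3(BJ)/def2-SVP in the gas phase. Then comes a barrier of 24.1 kcal/mol in free energy (harmonic, 1 atm) above the reactant at its lowest located minimum at ωB97M-V/def2-TZVP//B3LYP-D3(BJ)/def2-SVP in the gas phase. The treatment of the low modes brings a barrier of 24.3 kcal/mol in free energy (low modes after Grimme, 1 atm) above the reactant at its lowest located minimum at ωB97M-V/def2-TZVP//B3LYP-D3(BJ)/def2-SVP in the gas phase. A standard state fixes the pressure or concentration to which each species in a free energy is referred. With the standard state changed, the harmonic count stands at a barrier of 24.1 kcal/mol in free energy (harmonic, 1 M) above the reactant at its lowest located minimum at ωB97M-V/def2-TZVP//B3LYP-D3(BJ)/def2-SVP in the gas phase. The count with the treated low modes stands at a barrier of 24.3 kcal/mol in free energy (low modes after Grimme, 1 M) above the reactant at its lowest located minimum at ωB97M-V/def2-TZVP//B3LYP-D3(BJ)/def2-SVP in the gas phase.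

Where does the count start? Every barrier so far stands on the reactant at its lowest located minimum. The path has a reactant end of its own, and from that minimum the count gives a barrier of 27.9 kcal/mol in electronic energy above the minimum at the reactant end of the path at ωB97M-V/def2-TZVP//B3LYP-D3(BJ)/def2-SVP in the gas phase.

And where does the step lead? The step shows a reaction energy in electronic energy between the minima at the two ends of the path at B3LYP-D3(BJ)/def2-SVP in the gas phase that comes to 18.2 kcal/mol. It also shows a reaction energy in electronic energy between the minima at the two ends of the path at ωB97M-V/def2-TZVP//B3LYP-D3(BJ)/def2-SVP in the gas phase that comes to 11.3 kcal/mol. Finally it shows a reaction energy in electronic energy between the separate, relaxed molecules of the two sides at ωB97M-V/def2-TZVP//B3LYP-D3(BJ)/def2-SVP in the gas phase that comes to 13.7 kcal/mol. The blind forecast of 12.0 kcal/mol for the reaction energy in electronic energy between the separate, relaxed molecules of the two sides at ωB97M-V/def2-TZVP//B3LYP-D3(BJ)/def2-SVP in the gas phase lies 1.7 kcal/mol under the calculated value and counts as a hit.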